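What happens at the transition state of `c1ccc([N+:6](=[CH2:2])[O-:9])cc1.O=[N+]([O-])[CH:1]=[CH2:3]>>O=[N+]([O-])[C@H:1]1[O:9][N:6](c2ccccc2)[CH2:2][CH2:3]1`, and how far does a reading of the structures alone get?

The forecaster's first thought on seeing the structures was that the nitro group should pull density from C1 and leave C3 as the site a nucleophile would attack. Before we follow that thought any further, let us read the drawing together. As drawn, from left to right, this step is a 1,3-dipolar cycloaddition of a nitrone to an alkene. Partner A is `[CH2:2]=[N+:6]([O-:9])c1ccccc1`, which bears C2, N6 and O9, and partner B is `[CH2:3]=[CH:1][N+](=O)[O-]`, which bears C1 and C3. The nitro group stands on C1, and C3 is the bare methylene end of the alkene. N6 bears the phenyl ring and a formal positive charge, O9 bears a formal negative charge, and C2 is a methylene end. In the product C2-C3 and O9-C1 are new bonds, C2-N6 and C3-C1 are single bonds, and a five-membered ring has closed.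

Now back to the forecaster. The forecaster mistook C2 for the nucleophilic end, which in a nitrone is the oxygen, and so reasoned that C2 would donate into partner B more effectively than O9. C2 should then reach C3 first, and that bond should be close to formed at the saddle point. O9 was expected to hang back from C1 and to finish its bond only past the saddle point. The forecaster argued that this polar attraction should help the climb from the complex. The forecaster concluded that the transition state would be early, since only one bond would have made real headway and the ring would stay open. Four things would then be open to test: a barrier, two lengths and the position of the transition state along the path.

We can take them one at a time, starting with the energies. One convention comes first: unless the sentence names something else, read every energy as free energy (low modes after Grimme, 1 atm) at ωB97M-V/def2-TZVP on geometries from B3LYP-D3(BJ)/def2-SVP in the gas phase and every barrier as measured from the complex of the two partners. This step's numbers are for its endo transition state, which lies above the exo one. The path runs in one stage. In the calculation, the balance of the step is a -28.4 kcal/mol reaction energy between the minima at the two ends of the path, in free energy (low modes after Grimme, 1 atm) at ωB97M-V/def2-TZVP//B3LYP-D3(BJ)/def2-SVP in the gas phase. The climb comes out as a 13.8 kcal/mol barrier above the complex of the two partners, in free energy (low modes after Grimme, 1 atm) at ωB97M-V/def2-TZVP//B3LYP-D3(BJ)/def2-SVP in the gas phase. The blind forecast of 20.0 kcal/mol for the barrier in free energy (low modes after Grimme, 1 atm) above the complex of the two partners at ωB97M-V/def2-TZVP//B3LYP-D3(BJ)/def2-SVP in the gas phase was 6.2 kcal/mol too high.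

Next, look at the geometry of the saddle point, which has a single imaginary frequency of 344i cm-1. The optimised structure has C2-C3 measuring 2.08 Å at the transition state, with C2-C3 measuring 1.54 Å at the product end of the path for comparison. The blind forecast of 2.03 Å for C2-C3 at the transition state was 0.05 Å too short, which counts as a hit. The other forming bond shows O9-C1 measuring 2.28 Å, with O9-C1 measuring 1.40 Å at the product end of the path for comparison. The blind forecast of 2.50 Å for O9-C1 at the transition state was 0.22 Å too long. In the motion across the top, C2-C3 makes up 80% of the stretching of the two forming bonds in the imaginary mode, and O9-C1 makes up 20% of the stretching of the two forming bonds in the imaginary mode.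

Lengths are one view of this structure, and electrons give us another, so we need one more convention: the bond orders are of Wiberg's kind, in the IAO basis and the charges are IAO charges, at B3LYP-D3(BJ)/def2-SVP. Consider the flow of charge between the two molecules. Partner A has given up 0.12 e of charge at the transition state, and partner B has taken up 0.12 e of charge at the transition state.

Now for the price of reshaping the two molecules. The electronic distortion energy of partner A at B3LYP-D3(BJ)/def2-SVP in the gas phase, 10.2 kcal/mol, is larger than that of partner B, 7.6 kcal/mol. The calculation also finds an electronic interaction energy of -20.7 kcal/mol between the two distorted partners at the transition state at B3LYP-D3(BJ)/def2-SVP in the gas phase.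

That leaves the last question, how far the two new bonds have come. The optimised structure carries C2-C3 with a bond order of 0.45 at the transition state and O9-C1 with a bond order of 0.24. Along the path O9-C1 lags behind C2-C3. C2-C3 has made 44% of its change in bond order at the transition state, and O9-C1 has made 22% of its change in bond order. On average the two forming bonds stand at 33% of their change in bond order. The blind forecast that the transition state would be early holds: this is an early transition state.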